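The substituents can be read off the drawing. In `CC[C:2]#[N+:8][N-:6]C` the carbon C2 carries an ethyl group and is drawn with a triple bond to N8. N8 bears the formal positive charge and has only C2 and N6 as neighbours, while N6 bears the formal negative charge and a methyl group. In the alkene `CC/[CH:1]=[CH:3]/C` the carbon C1 carries an ethyl group, C3 carries a methyl group, and each of the two also has one hydrogen.

The right-hand side, `CC[C:2]1=[N:8][N:6](C)[C@H:3](C)[C@H:1]1CC`, holds a five-membered ring. Going round that ring, the labels run C2, N8, N6, C3, C1 and back to C2. Two bonds form, C2-C1 and N6-C3. The ethyl-bearing carbon C2 meets the ethyl-bearing carbon C1, and the methyl-bearing nitrogen N6 meets the methyl-bearing carbon C3. C1-C3 drops to a single bond. C2-N8 is drawn as a triple bond on the left and as a double bond on the right, N8-N6 is drawn as a single bond on both sides, and the formal charges on N8 and N6 are absent from the right-hand structure.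

As drawn, from left to right, this step is a 1,3-dipolar cycloaddition of a nitrile imine to an alkene.

The drawing leaves the energies along this path open, and with them the place and height of its summit. Two conventions apply from here on. Unless something else is named, an energy here is an electronic energy at B3LYP-D3(BJ)/def2-SVP in the gas phase and a barrier is counted from the complex of the two partners. Charges are IAO charges and bond orders are Wiberg bond orders in the IAO basis.

The atoms to watch are C2 and C1 on one side, N6 and C3 on the other. At 26% of the stretch of the path in which the bonds change, the electronic energy at B3LYP-D3(BJ)/def2-SVP in the gas phase is 9.1 kcal/mol above the complex of the two partners, with C2-C1 at 2.44 Å (bond order 0.16), N6-C3 at 2.55 Å (0.13).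

Where does the transition state lie? 35% of the stretch of the path in which the bonds change lies before the transition state.

How high is it? The calculation gives a barrier of 9.8 kcal/mol in electronic energy above the complex of the two partners at B3LYP-D3(BJ)/def2-SVP in the gas phase. Beside it stands a barrier of 12.1 kcal/mol in electronic energy above the complex of the two partners at ωB97M-V/def2-TZVP//B3LYP-D3(BJ)/def2-SVP in the gas phase.

How far have the two new bonds come at that saddle point? The two forming bonds have made 24% of their change in bond order at the transition state, on average: by that measure (under 40% early, over 60% late) it is early; where it lies on the way, in per cent of the stretch, is another measure. Along the path the bonds change in one stage.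

The atoms to return to are again those of C2-C1 and N6-C3. At 98% of the stretch of the path in which the bonds change, the electronic energy at B3LYP-D3(BJ)/def2-SVP in the gas phase is 40.9 kcal/mol below the complex of the two partners, with C2-C1 at 1.58 Å (bond order 0.96), N6-C3 at 1.69 Å (0.87). At 98% of that stretch the path is not yet at its end: the energy there lies 15.7 kcal/mol above the minimum at the product end of the path. The step as drawn has a reaction energy that comes to -56.6 kcal/mol in electronic energy between the minima at the two ends of the path at B3LYP-D3(BJ)/def2-SVP in the gas phase.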